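`O=C1NC[C@@H]2[N:4]1[CH2:8]2`

Two bonds change in this reaction: N4-H8 forms and C8-H8 breaks. Which other reactions change the same two bonds, and how far does knowledge of them carry toward a barrier for this one? Before that question is taken up, the case itself has to be read from its drawings.

The reactant `O=C1NC[C@@H]2[N:4]1[CH2:8]2` is a bicycle. A three-membered ring made of N4, C8 and the stereocentre carbon is fused to a five-membered ring that holds a carbonyl carbon flanked by two nitrogens, one of them N4. The atom N4 carries three bonds to carbon and bears none to hydrogen. In the product `O=C1NC[C@@H]2[NH+:4]1[CH-:8]2` both rings are still drawn as they were. What has moved is H8, from C8 to its direct neighbour N4. The drawing now places a positive formal charge on N4 and a negative one on C8. The two atoms between which H8 moves are themselves bonded, and the reacting atoms N4, H8 and C8 close a ring of three atoms at the transition state. The whole change reads `O=C1NC[C@@H]2[N:4]1[CH2:8]2>>O=C1NC[C@@H]2[NH+:4]1[CH-:8]2`.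

How high is the climb for such a shift between neighbours, and where does the product lie? On conventions, what follows is electronic energy at ωB97M-V/def2-TZVP on geometries from B3LYP-D3(BJ)/def2-SVP in the gas phase wherever nothing else is named, with each barrier counted from the minimum at the reactant end of the path. For the climb itself the calculation finds a barrier of 67.0 kcal/mol in electronic energy above the minimum at the reactant end of the path at ωB97M-V/def2-TZVP//B3LYP-D3(BJ)/def2-SVP in the gas phase. The product end of the path is reached with a reaction energy of 50.8 kcal/mol in electronic energy between the minima at the two ends of the path at ωB97M-V/def2-TZVP//B3LYP-D3(BJ)/def2-SVP in the gas phase. As to the place of the summit along the path, the saddle point is central.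

Now the opening question returns: which reactions stand beside this one, and what do their barriers say about it?

The class is defined by the bonds that form and break (N4-H8 forms, and C8-H8 breaks), by one reactant molecule and by the data set of Grambow, Pattanaik and Green, computed anew at B3LYP-D3(BJ)/def2-SVP; nothing else is shared by rule. The numbers of the class are counted over 52 of the reactions of this class from the data set of Grambow, Pattanaik and Green that we have computed anew, drawn by lot, each with a path of our own that joins its two ends.

Over this sample the count yields a median barrier of the class of 75.6 kcal/mol in electronic energy above the minimum at the reactant end of the path. Beside it stands a median reaction energy of the class of 51.0 kcal/mol in electronic energy. The median is a property of the sample and is not this reaction's barrier. Applied to the present case, the class card's estimate of 75.8 kcal/mol for the barrier in electronic energy above the minimum at the reactant end of the path at ωB97M-V/def2-TZVP//B3LYP-D3(BJ)/def2-SVP in the gas phase, made without this reaction, came out 8.8 kcal/mol too high. How reliable is the card over its own sample? The test gives a mean absolute error of 8.9 kcal/mol for the card's own estimate of the barrier in electronic energy (the median of the other members), each member left out in turn.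

The geometry of the summit is treated the same way. For the forming bond the sample spans a 10th-percentile N4-H8 length of 1.12 Å at the transition states of the class and a 90th-percentile N4-H8 length of 1.25 Å. For the breaking bond it shows a median C8-H8 length of 1.39 Å and a 90th-percentile C8-H8 length of 1.57 Å. Turning to N4-H8 in this reaction, the class card's estimate of 1.18 Å for N4-H8 at the transition state, made without this reaction, came out exactly right. For the other bond, the class card's estimate of 1.39 Å for C8-H8 at the transition state, made without this reaction, came out 0.01 Å too short. The optimised saddle point itself has 1.18 Å for N4-H8 and 1.40 Å for C8-H8 at the transition state.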